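Which bonds have to be made, and which broken, in `CC1(C)CC(=O)[N-:6][N+:3]1=[CH2:7].C/[CH:2]=[N:8]/C>>CC1(C)CC(=O)[N:6]2[N:3]1[CH2:7][N:8](C)[C@@H:2]2C`? Read the labels: C7-N8 forms, and N6-C2 forms. Nothing is broken outright. C7-N3 drops to a single bond, and N8-C2 drops to a single bond. In the left-hand ring partner, C7 is the methylene end on N3, which carries the formal plus charge, while N6 carries the formal minus charge. In the imine, C2 and N8 each bear a methyl group. In the product, N3, C7, N8, C2 and N6 stand in a new ring of five atoms, which shares N3 and N6 with the old ring.

The step drawn here, read from left to right, is a 1,3-dipolar cycloaddition of an azomethine imine to an imine.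

What has to be known before any number is trusted? Where the structures come from. The exo saddle point and the minima on both sides were optimised at B3LYP-D3(BJ)/def2-SVP, and every other level named below is a single point on those geometries. Three things stay open. How high is the barrier at that level? What energy separates the two sides? And how far do those numbers differ when another level is applied to these structures?

Energies are given in electronic energy at B3LYP-D3(BJ)/def2-SVP in the gas phase and a barrier is counted from the separated molecules, unless something else is named. The geometry's own level gives the step a 6.5 kcal/mol barrier at B3LYP-D3(BJ)/def2-SVP in the gas phase, in electronic energy, above the separated molecules. For the two sides, the calculation finds a -31.4 kcal/mol reaction energy at B3LYP-D3(BJ)/def2-SVP in the gas phase, in electronic energy, between the separate, relaxed molecules of the two sides.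

A sceptic asks next what another functional gives with the basis set kept, and PBE0-D3(BJ)/def2-SVP is that test. Its single point brings a 4.6 kcal/mol barrier at PBE0-D3(BJ)/def2-SVP//B3LYP-D3(BJ)/def2-SVP in the gas phase, in electronic energy, above the separated molecules. For the two sides there is a -40.1 kcal/mol reaction energy at PBE0-D3(BJ)/def2-SVP//B3LYP-D3(BJ)/def2-SVP in the gas phase, in electronic energy, between the separate, relaxed molecules of the two sides. And the shift against the geometry's own level? With B3LYP-D3(BJ)/def2-SVP as the reference, PBE0-D3(BJ)/def2-SVP//B3LYP-D3(BJ)/def2-SVP gives a barrier, counted from the separated molecules, that is 1.9 kcal/mol lower, in electronic energy in the gas phase.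

What if that functional stays and the basis set changes? The level to ask is PBE0-D3(BJ)/def2-TZVP. Here the step has a 9.0 kcal/mol barrier at PBE0-D3(BJ)/def2-TZVP//B3LYP-D3(BJ)/def2-SVP in the gas phase, in electronic energy, above the separated molecules. The two sides come with a -31.7 kcal/mol reaction energy at PBE0-D3(BJ)/def2-TZVP//B3LYP-D3(BJ)/def2-SVP in the gas phase, in electronic energy, between the separate, relaxed molecules of the two sides. How does that barrier stand against the reference? With B3LYP-D3(BJ)/def2-SVP as the reference, PBE0-D3(BJ)/def2-TZVP//B3LYP-D3(BJ)/def2-SVP gives a barrier, counted from the separated molecules, that is 2.5 kcal/mol higher, in electronic energy in the gas phase.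

One more functional remains to be questioned. Its single point brings a 6.9 kcal/mol barrier at ωB97X-D/def2-SVP//B3LYP-D3(BJ)/def2-SVP in the gas phase, in electronic energy, above the separated molecules. Between the two sides it places a -40.4 kcal/mol reaction energy at ωB97X-D/def2-SVP//B3LYP-D3(BJ)/def2-SVP in the gas phase, in electronic energy, between the separate, relaxed molecules of the two sides. What is left to ask is the shift. With B3LYP-D3(BJ)/def2-SVP as the reference, ωB97X-D/def2-SVP//B3LYP-D3(BJ)/def2-SVP moves the barrier, counted from the separated molecules, by no more than 0.4 kcal/mol, in electronic energy in the gas phase: the two values count as about the same.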